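Question: for the hydrogen shift `Cc1c[c:1]([NH2:3])[nH:9]c1>>CC1=C[C:1](=[NH:3])[NH2+:9][CH-]1`, how high is the barrier, and how does that number move when the level of theory changes on the same set of optimised structures?

Answer. Two bonds to hydrogen carry the step: N3-H3 breaks and N9-H3 forms. In the reactant `Cc1c[c:1]([NH2:3])[nH:9]c1`, H3 belongs to the amino group on C1, and C1 is the ring carbon next to the ring nitrogen N9, which already bears a hydrogen of its own. In the product `CC1=C[C:1](=[NH:3])[NH2+:9][CH-]1`, the former H3 stands on N9. N9 then holds two hydrogens and a formal positive charge, and the ring carbon on its other side is drawn with a formal negative charge. The exocyclic nitrogen keeps a single hydrogen, and C1-N3 rises to a double bond. H3 travels from N3 to N9 across C1, so the reacting atoms at the saddle point, N3, H3, N9 and C1, form a ring of four atoms.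

What remains open can be put as questions. How high does this saddle point lie above the reactant? What do the other levels give for the same barrier, and for the energy of the product against the reactant? By how much does each of them shift the barrier against the level of the geometry?

A convention is needed ahead of any energy: the level is B3LYP-D3(BJ)/def2-SVP in the gas phase and the energies are given in electronic energy, unless something else is named; a barrier is counted from the minimum at the reactant end of the path. The saddle point and the minima on both sides were optimised at that level, and every other level is a single point on those structures.

For the climb itself, the calculation gives a barrier of 73.8 kcal/mol in electronic energy above the minimum at the reactant end of the path at B3LYP-D3(BJ)/def2-SVP in the gas phase. Taking away the dispersion term, it gives a barrier of 74.5 kcal/mol in electronic energy above the minimum at the reactant end of the path at B3LYP/def2-SVP//B3LYP-D3(BJ)/def2-SVP in the gas phase. Next in the order of the names, the calculation gives a barrier of 75.6 kcal/mol in electronic energy above the minimum at the reactant end of the path at M06-2X/def2-TZVP//B3LYP-D3(BJ)/def2-SVP in the gas phase. The remaining level yields a barrier of 75.0 kcal/mol in electronic energy above the minimum at the reactant end of the path at ωB97M-V/def2-TZVP//B3LYP-D3(BJ)/def2-SVP in the gas phase.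

Now the product side. The calculation gives a reaction energy in electronic energy between the minima at the two ends of the path at B3LYP-D3(BJ)/def2-SVP in the gas phase that comes to 46.1 kcal/mol. In the same order of levels there is then a reaction energy in electronic energy between the minima at the two ends of the path at B3LYP/def2-SVP//B3LYP-D3(BJ)/def2-SVP in the gas phase that comes to 46.8 kcal/mol. After it the calculation gives a reaction energy in electronic energy between the minima at the two ends of the path at M06-2X/def2-TZVP//B3LYP-D3(BJ)/def2-SVP in the gas phase that comes to 46.2 kcal/mol, and finally a reaction energy in electronic energy between the minima at the two ends of the path at ωB97M-V/def2-TZVP//B3LYP-D3(BJ)/def2-SVP in the gas phase that comes to 45.7 kcal/mol.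

The shifts of the barrier against the geometry's own level come in that order too. According to the calculation, in electronic energy in the gas phase, the change from B3LYP-D3(BJ)/def2-SVP to B3LYP/def2-SVP//B3LYP-D3(BJ)/def2-SVP moves the barrier, counted from the minimum at the reactant end of the path, by 0.6 kcal/mol, which counts as about the same. For the next level, in electronic energy in the gas phase, the change from B3LYP-D3(BJ)/def2-SVP to M06-2X/def2-TZVP//B3LYP-D3(BJ)/def2-SVP raises the barrier, counted from the minimum at the reactant end of the path, by 1.8 kcal/mol. For the remaining level, in electronic energy in the gas phase, the change from B3LYP-D3(BJ)/def2-SVP to ωB97M-V/def2-TZVP//B3LYP-D3(BJ)/def2-SVP raises the barrier, counted from the minimum at the reactant end of the path, by 1.1 kcal/mol.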